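Notes to self on the cycloaddition `C[C:9](C)=[NH+:2][O-:1].C[C:5](C)=[CH2:8]>>C[C:5]1(C)[CH2:8][O:1][NH:2][C:9]1(C)C`. Two bonds form: C9-C5 and C8-O1. Alongside these, C9-N2 drops to a single bond and C5-C8 drops to a single bond. Nothing is broken outright in the drawn structures.

The partners are `C[C:9](C)=[NH+:2][O-:1]` and `C[C:5](C)=[CH2:8]`. In the first, O1 carries the formal negative charge, N2 the formal positive one, and C9 bears two methyl groups. In the second, C5 bears two methyl groups and C8 is the methylene end. The product `C[C:5]1(C)[CH2:8][O:1][NH:2][C:9]1(C)C` is a five-membered ring that runs O1, N2, C9, C5, C8 and back to O1. The two carbons with the methyl pairs, C9 and C5, end up as neighbours in it, and the methylene carbon ends up on oxygen.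

Questions to carry along the path. Do the two new bonds change together or one after the other? Where in the stretch of bond changes does the transition state lie? How high is the barrier?

Conventions, so that I do not mix things up when I reread this: the bond orders are of Wiberg's kind, in the IAO basis. For the energies, barriers are counted from the complex of the two partners; unless something else is named they are given in electronic energy, in the gas phase, at B3LYP-D3(BJ)/def2-SVP.

Start near the reactant end and look at the two gaps that have to close, carbon to carbon and carbon to oxygen. In the calculation, at 23% of the stretch of the path in which the bonds change the electronic energy at B3LYP-D3(BJ)/def2-SVP in the gas phase is 15.3 kcal/mol above the complex of the two partners, with C9-C5 at 2.57 Å (bond order 0.11), C8-O1 at 2.31 Å (0.14). Both contacts can be read side by side there, which is the thing to note for the question of sequence.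

On that question of sequence itself, along the path C8-O1 and C9-C5 change together. As for the shape of the profile, the path runs in one stage.

Next, the top of the profile. Where is it? The computed answer is that the transition state comes at 50% of the stretch of the path in which the bonds change. For the height, the geometry's own level yields a barrier in electronic energy above the complex of the two partners at B3LYP-D3(BJ)/def2-SVP in the gas phase that comes to 22.0 kcal/mol. A single point on the same geometry has a barrier in electronic energy above the complex of the two partners at ωB97M-V/def2-TZVP//B3LYP-D3(BJ)/def2-SVP in the gas phase that comes to 24.4 kcal/mol. I keep both values next to each other in these notes and mark which one belongs to the path energies, namely the one from the convention stated above.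

Finally, go to the product end and check the same two distances again, now as ring bonds, and see where the energy stands relative to the starting complex. Close to the end of the stretch, at 96% of the stretch of the path in which the bonds change the electronic energy at B3LYP-D3(BJ)/def2-SVP in the gas phase is 6.7 kcal/mol below the complex of the two partners, with C9-C5 at 1.76 Å (bond order 0.85), C8-O1 at 1.55 Å (0.89).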